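`C[C:9]1(C)[CH:4]=[CH:6][CH:2]=[C:5](c2cccc(Cl)c2)[S:1]1`

Which bonds have to be made and broken among the atoms S1, C9, C4, C6, C2 and C5 in `C[C:9]1(C)[CH:4]=[CH:6][CH:2]=[C:5](c2cccc(Cl)c2)[S:1]1>>C[C:9](C)=[CH:4]/[CH:6]=[CH:2]\[C:5](c1cccc(Cl)c1)=[S:1]`?

As drawn, from left to right, this step is a six-electron ring opening of a 2H-thiopyran, in which the bond from sulfur to the saturated ring carbon breaks, to an open-chain thiocarbonyl compound with a cis middle double bond.

S1-C9 breaks. No two atoms that stand apart in the reactant become bonded in the product. S1-C5 rises to a double bond, C9-C4 rises to a double bond and C6-C2 rises to a double bond. C4-C6 drops to a single bond and C2-C5 drops to a single bond.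

What is the molecule on the left? It is a neutral six-membered ring of five carbons and one sulfur. Sulfur stands between C9 and C5 and is singly bonded to each. C4 and C6 share a double bond, as do C2 and C5, and a single bond joins C6 to C2.

What is the molecule on the right? It is a neutral open chain and an isomer of the ring, running from S1 through C5, C2, C6 and C4 to C9. S1 is now a terminal atom, bonded to C5 alone. C9 closes the other end of the chain as an alkene carbon.

What sits at the reacting atoms? C9 carries two methyl groups and no hydrogen. C5 carries a phenyl ring with a chlorine at a meta position to the bond from that ring to C5, and it too has no hydrogen. C4, C6 and C2 carry one hydrogen each, and S1 carries none.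

The two levels differ in how the energy is computed, not in the structures: the geometries are those of B3LYP-D3(BJ)/def2-SVP; each reaction energy is taken between the reactant and the product, each at its lowest located minimum; electronic energies in the gas phase are used throughout.

The reaction energy of this step is 10.1 kcal/mol at B3LYP/def2-SVP, 12.1 kcal/mol at B3LYP-D3(BJ)/def2-SVP: the reaction energy shifts by +2.0 kcal/mol.

Over 290 counted steps of this class, the shift has its median at +2.7 kcal/mol; +1.4 kcal/mol to +4.0 kcal/mol holds eight of ten; this step is among those counted and lies inside that span.

As to a further step of the class, add 2.7 kcal/mol to its reaction energy at B3LYP/def2-SVP to estimate the one at B3LYP-D3(BJ)/def2-SVP, usually to within 1.3 kcal/mol (how far that span reaches from its median); the margin tells how well the one level can stand in for the other in this class, not how accurate either is.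

On this step: 10.1 kcal/mol plus 2.7 kcal/mol gives 12.8 kcal/mol; the value computed at B3LYP-D3(BJ)/def2-SVP is 12.1 kcal/mol; the difference, 0.7 kcal/mol, is inside the margin.

How often such an estimate holds was counted on some computed cases of the class; for further cases it may hold less often.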